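Take the reaction as drawn, `[BH3-:5][NH3+:7].FC(F)(F)[C:3](C1CCCC1)=[O:6]>>[BH2:5][NH2:7].FC(F)(F)[C@@H:3](C1CCCC1)[OH:6]`, and look at what sits on the reacting atoms. The step drawn here, read from left to right, is a transfer of two hydrogens from an amine borane to a carbonyl group. What does the left side hold? The amine borane has B5 bonded to N7, with three hydrogens on each of these atoms. B5 carries a formal minus charge and N7 a formal plus charge. H5 is one of the hydrogens on B5, and H7 is one of those on N7, so the two hydrogens that react start on neighbouring atoms. The second molecule is a ketone. Its C3 has three neighbours: O6 through a double bond, a trifluoromethyl group and a cyclopentyl group. That cyclopentyl group is a saturated ring of five carbons. And the right side? You find two neutral molecules. One is `[BH2:5][NH2:7]`, with two hydrogens on B5 and two on N7. The other is the alcohol `[OH:6][C@H:3](C1CCCC1)C(F)(F)F`, in which C3 bears four different groups and is drawn with one defined configuration. Which bonds are gone? H7-N7 and B5-H5 break. Which are new? H7-O6 and H5-C3 form. And the carbonyl group? C3-O6 drops to a single bond. A reaction energy is the difference between the separate, relaxed molecules of the two sides; the geometries come from B3LYP-D3(BJ)/def2-SVP and stay the same at both levels; the comparison is of electronic energies in the gas phase. The reaction energy of this step is -30.7 kcal/mol at M06-2X/def2-TZVP, -28.2 kcal/mol at ωB97M-V/def2-TZVP: the reaction energy shifts by +2.5 kcal/mol. Among the 296 steps counted for this class, the median shift is +2.3 kcal/mol, with eight of ten between +2.0 kcal/mol and +2.7 kcal/mol; among those counted, this step lies inside that span. As to a further step of the class, add 2.3 kcal/mol to the value at M06-2X/def2-TZVP, and the result estimates that step's reaction energy at ωB97M-V/def2-TZVP, allowing 0.4 kcal/mol, as far as that span reaches from the median; the margin tells how well the one level can stand in for the other in this class, not how accurate either is. This step by the rule: -30.7 kcal/mol plus 2.3 kcal/mol comes to -28.4 kcal/mol; the value computed at ωB97M-V/def2-TZVP is -28.2 kcal/mol; the two values lie 0.2 kcal/mol apart, inside the margin.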